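Study note on one step. What the forecaster could see: the drawn structures, the bonds that change, the level, the medium and what was asked. What it could not see: any number of the calculation. The step as drawn: `OC(=O)c1cn(c2c(Cl)c(N3C[C@H](OC)[C@H](C3)[N:2](C)CCC[CH2:5][Br:9])c(c(c2c1=O)N)F)C1CC1>>n1(cc(C(O)=O)c(=O)c2c1c(c(N1C[C@@H]([C@H](C1)[N+:2]1(C)[CH2:5]CCC1)OC)c(F)c2N)Cl)C1CC1.[Br-:9]`

The step is a displacement of bromide by an amine of the same chain, which closes a ring.

Reading the drawing: in the reactant, N2 carries a methyl group, a ring carbon and a chain of four carbons. C5 is the terminal carbon of that chain and bears Br9. N2-C5 is the bond that forms, and C5-Br9 is the bond that breaks. The product has a new five-membered ring holding a positively charged nitrogen, and bromide is the second product.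

The forecaster reasoned that charge must separate in the gas phase. It reasoned that a neutral molecule would give a cation and a bromide anion here. The forecaster judged this separation to be the main energetic cost. It argued that the tether would remove most of the positional penalty. It thought that a five-membered closure would be the easiest ring size. A primary carbon should be open to attack, and bromide should be a good leaving group. The large fused framework might help to carry the developing charge. The forecaster concluded that this cost and these reliefs would together set the barrier.

For the geometry, the forecaster pictured a leaving group stretched far before the ion pair gains any support in the gas phase. It expected C5-Br9 to be drawn out well past its length in the reactant. It expected N2-C5 to be fairly short at the saddle point.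

On to the computed results. Behind both energies and geometries stands a neural network potential named OrbMol v2. Barriers count from the minimum on the reactant side, as gas-phase electronic energy.

How high is the climb? The calculation returns a 25.7 kcal/mol barrier. The blind guess of 24.0 kcal/mol for the barrier proved 1.7 kcal/mol too low. The path began from a single initial conformer.

The energy balance of the step comes out as a -0.3 kcal/mol reaction energy, between the minima at either end, with the products still together as an ion pair.

How far have the two bonds changed at the saddle point? GFN2-xTB supplied the Wiberg bond orders. The optimised saddle point has N2-C5 with a bond order of 0.36 at the saddle point and C5-Br9 with a bond order of 0.52.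

Now the carbon-bromine bond in angstroms. The optimised geometries have C5-Br9 measuring 1.96 Å at the reactant end and C5-Br9 at 2.55 Å in the transition state. The guess of 2.55 Å for C5-Br9 proved right to the printed digit.

Over to the nitrogen-carbon bond. Computed, it stands as N2-C5 at 1.51 Å at the path's product end and N2-C5 at 1.99 Å at the saddle. The guess of 2.12 Å for N2-C5 turned out 0.13 Å too long. The potential approximates ωB97M-V with def2-TZVPD.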